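Which bonds have to be made and broken, atom by atom, in `Cl[C:9]([CH:6]=[CH2:8])=[CH2:3].N#C[C:5]#[C:1]C#N>>N#C[C:5]1=[C:1](C#N)[CH2:3][C:9](Cl)=[CH:6][CH2:8]1`?

The step drawn here, read from left to right, is a Diels-Alder reaction with an alkyne as the dienophile.

Two bonds form, C8-C5 and C3-C1, and no bond breaks outright. Four other bonds stay in place and change their order.

What are the two molecules? The first, `[CH2:8]=[CH:6][C:9](=[CH2:3])Cl`, is chloroprene, an open chain of four carbons running C3, C9, C6, C8. It has a double bond at each end of the chain, C9-C3 and C8-C6, and a single bond, C6-C9, between them. C3 and C8 are both methylene ends. C9 bears the chlorine atom and C6 bears one hydrogen. The second, `N#C[C:5]#[C:1]C#N`, is dicyanoacetylene. Its C5 and C1 are joined by a triple bond, and each of them bears a cyano group and no hydrogen.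

Which atom meets which? C8 bonds to C5, and C3 bonds to C1. The alkyne has the same group on both of its carbons, so C5 and C1 are alike as drawn. The chain has two different ends: C3 stands next to the chlorine-bearing C9, and C8 stands next to C6. At the saddle point the reacting atoms form a ring of six atoms.

What becomes of the four other bonds? C9-C3 drops to a single bond, and so does C8-C6. C6-C9 rises to a double bond. The triple bond C5-C1 drops to a double bond.

What is new in the product? It has a six-membered ring, in which C3 and C8 are methylene groups, each bound to a carbon bearing a cyano group. The chlorine atom now sits on a ring carbon.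

Electronic energies in the gas phase, barriers from the separated molecules; both levels on geometries from B3LYP-D3(BJ)/def2-SVP.

The barrier of this step: 12.6 kcal/mol at B3LYP-D3(BJ)/def2-SVP; 16.9 kcal/mol at ωB97M-V/def2-TZVP; the move, +4.3 kcal/mol.

Among the 78 steps of its class computed alike the median move is +5.5 kcal/mol; between +3.9 kcal/mol and +7.8 kcal/mol lie eight of ten: this step lies inside that span.

For a next step of this class computed alike: add the class's median to the barrier at B3LYP-D3(BJ)/def2-SVP and allow for 2.3 kcal/mol: so near the sum came to the barrier at ωB97M-V/def2-TZVP in eight of ten or more of these steps.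

Tried on this step: 18.1 kcal/mol expected, 16.9 kcal/mol found at ωB97M-V/def2-TZVP: off by 1.2 kcal/mol, inside the allowance.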